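`CC[C:7]#[N+:8][CH-:3][C:2](C)=[O:9]`

Start with the groups. An ethyl group sits on C7, the carbon at the triple bond, and a methyl group sits on C2, the carbonyl carbon. C3, between N8 and C2, carries one hydrogen. The reaction as drawn is `CC[C:7]#[N+:8][CH-:3][C:2](C)=[O:9]>>CC[c:7]1[n:8][cH:3][c:2](C)[o:9]1`.

On the left stands an open chain with formal charges: plus on N8, minus on C3. Read from one end, the chain runs C7, N8, C3, C2, O9, with the ethyl and methyl groups as side groups. The triple bond lies at one end of that chain and the carbonyl oxygen at the other. On the right the formal charges are gone. The product is drawn as a five-membered ring with one oxygen and one nitrogen in it, an oxazole with an ethyl group and a methyl group on its carbons.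

Anyone reading the two drawings can see what must happen: the two ends of the chain meet. That contact is C7-O9, the one new bond, and no bond breaks anywhere. The rest is a reshuffling of bond order along the chain. C3-C2, a single bond on the left, rises to a double bond. C7-N8 drops to a double bond. C2-O9 drops to a single bond. C3 keeps its hydrogen, and the ethyl and methyl groups stay out of every bond change. Nothing leaves and nothing comes in, so reactant and product are isomers, one molecule closing on itself. What is left to ask is how high the barrier to this closure is.

Each number in a solvent rests on single points at the gas-phase geometries, in electronic energy at B3LYP-D3(BJ)/def2-SVP, and is set against the gas phase; the barrier is counted from the minimum at the reactant end of the path; up to 0.5 kcal/mol counts as about the same. For this closure the calculation finds a barrier of 1.6 kcal/mol in the gas phase. In the conductor-like model acetonitrile raises the barrier by 1.1 kcal/mol and toluene raises it by 0.5 kcal/mol: the second counts as about the same as in the gas phase. In SMD acetonitrile raises the barrier by 1.1 kcal/mol and toluene raises it by 0.9 kcal/mol. The conductor-like model and SMD lie within 0.5 kcal/mol of each other in the barrier, for each solvent. Charges are IAO charges. The labelled atoms are C7, the carbon bearing the ethyl group; N8, the nitrogen; C3, the carbon with the hydrogen; C2, the carbon bearing the methyl group; and O9, the oxygen; at them C7-O9 forms, C3-C2 gains double-bond character, C7-N8 drops to a double bond and C2-O9 drops to a single bond. At the transition state the labelled atoms bear about as much charge, signs aside, as at the reactant end of the path. In every 100 steps computed alike whose labelled atoms bear about as much charge, signs aside, at the transition state, acetonitrile in the conductor-like model lowers the barrier in 46, raises it in 18 and leaves it about the same in 36: this step belongs to the 18 with the higher barrier; in SMD acetonitrile raises this step's barrier.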